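Let's begin at the reactant end of the path, with the molecule on the left of this reaction, and I want you to read it atom by atom: `C/[CH:2]=[CH:6]/[CH2:5][SiH2:9]c1ccncc1>>C[C@@H:2]([CH:6]=[CH2:5])[SiH2:9]c1ccncc1`. You have a chain of four carbons there. The methyl group stands on C2, C2 is double-bonded to C6, C6 is joined to the methylene carbon C5, and C5 carries Si9. Besides C5, Si9 holds two hydrogens and a ring. That ring is a pyridine of six atoms, attached through the carbon opposite its nitrogen.

Now read the right-hand side. Si9 is bonded to C2, and C2 holds the methyl group, one hydrogen and C6. C6 and C5 now form a vinyl group with a terminal methylene, and C2 has become a stereocentre, drawn with one definite configuration. The pyridine ring and the two hydrogens on Si9 stay as they were.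

The step drawn here, read from left to right, is a 1,3-silyl shift of an allylsilane.

Now list the changes the drawing demands. Si9-C2 forms. Si9-C5 breaks. C5-C6 rises to a double bond, and C6-C2 drops to a single bond. Notice that C5, C6 and C2 stay linked in one chain on both sides, and Si9 is the atom that changes partner.

You need two conventions in hand for what comes next. Unless something else is named, an energy here is an electronic energy at B3LYP-D3(BJ)/def2-SVP in the gas phase, and a barrier is counted from the minimum at the reactant end of the path. In the same way, bond orders are Wiberg bond orders in the IAO basis.

Now keep your eye on Si9 and its two carbon partners, C5 and C2. At 50% of the stretch of the path in which the bonds change the electronic energy at B3LYP-D3(BJ)/def2-SVP in the gas phase is 48.0 kcal/mol above the minimum at the reactant end of the path, with Si9-C2 at 2.31 Å (bond order 0.26), Si9-C5 at 2.30 Å (0.31).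

Where does the transition state lie? The transition state comes at 52% of the stretch of the path in which the bonds change. And how far have the two bonds changed there? The two forming and breaking bonds have made 52% of their change in bond order at the transition state, on average: by that measure (under 40% early, over 60% late) it is central; where it lies on the way, in per cent of the stretch, is another measure. How high does the transition state stand? The calculation gives a barrier of 48.2 kcal/mol in electronic energy above the minimum at the reactant end of the path at B3LYP-D3(BJ)/def2-SVP in the gas phase. Beside it stands a barrier of 45.7 kcal/mol in electronic energy above the minimum at the reactant end of the path at ωB97M-V/def2-TZVP//B3LYP-D3(BJ)/def2-SVP in the gas phase. The path runs in one stage.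

And where do Si9-C2 and Si9-C5 stand toward the close of the stretch? At 99% of the stretch of the path in which the bonds change the electronic energy at B3LYP-D3(BJ)/def2-SVP in the gas phase is 24.8 kcal/mol above the minimum at the reactant end of the path, with Si9-C2 at 1.96 Å (bond order 0.79), Si9-C5 at 2.84 Å (0.05).

The point at 99% of that stretch is not the path's end: its energy stands 21.4 kcal/mol above the minimum at the product end of the path. The step comes out with a 3.4 kcal/mol reaction energy in electronic energy between the minima at the two ends of the path at B3LYP-D3(BJ)/def2-SVP in the gas phase.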